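Question: for the addition of `[O-:3][N+:7]#[C:4]C(F)(F)F` to `O=[N+]([O-])/[CH:2]=[CH:1]/C(F)(F)F`, follow the computed path from the reactant end to the product end and say where the transition state lies and what the climb costs.

Answer. Two bonds have to be made: C4-C2 forms and O3-C1 forms. No bond between the reacting atoms is broken outright. The labelled equation is `FC(F)(F)[C:4]#[N+:7][O-:3].O=[N+]([O-])/[CH:2]=[CH:1]/C(F)(F)F>>O=[N+]([O-])[C@@H:2]1[C:4](C(F)(F)F)=[N:7][O:3][C@H:1]1C(F)(F)F`. In `FC(F)(F)[C:4]#[N+:7][O-:3]` the carbon C4 carries a trifluoromethyl group and is drawn with a triple bond to N7, which bears a formal positive charge; O3 is bonded to N7 and bears the formal negative charge. In `O=[N+]([O-])/[CH:2]=[CH:1]/C(F)(F)F` the carbon C2 carries the nitro group, C1 carries a trifluoromethyl group, and a double bond joins these two carbons. In the product `O=[N+]([O-])[C@@H:2]1[C:4](C(F)(F)F)=[N:7][O:3][C@H:1]1C(F)(F)F` the atoms C2, C4, N7, O3 and C1 make up a ring of five. As drawn, C4-N7 drops to a double bond and C2-C1 drops to a single bond. The nitro group ends up on the ring carbon next to C4, and the trifluoromethyl group of the alkene ends up on the ring carbon next to O3.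

The structures leave these questions open. Does the path run through one stage or through several? Where on it does the transition state stand, and what do the two new bonds look like there? How high is the barrier? What remains to be done near the product end?

Two conventions come in at this place. For everything said on bonds, the charges are IAO charges and the bond orders are of Wiberg's kind, in the IAO basis. For everything said on heights, energies are given in electronic energy at B3LYP-D3(BJ)/def2-SVP in the gas phase, unless something else is named, and a barrier is counted from the complex of the two partners.

On the number of stages, along the path the bonds change in one stage. This leaves a single saddle point to locate, with the reacting atoms forming a ring of five atoms there.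

The things to look at in that ring are the two gaps that have to close, from C4 to C2 and from O3 to C1. In the calculation, 36% into the stretch of the path in which the bonds change, the electronic energy at B3LYP-D3(BJ)/def2-SVP in the gas phase stands at 12.0 kcal/mol above the complex of the two partners; C4-C2 is 2.20 Å long (bond order 0.29), O3-C1 is 2.28 Å long (0.23). As for the character of this saddle point, judged by how far the bond changes have come, the transition state is early.

The cost of the step is then a barrier of 12.0 kcal/mol in electronic energy above the complex of the two partners at B3LYP-D3(BJ)/def2-SVP in the gas phase. With the energy taken again on the same geometry, the result is a barrier of 14.3 kcal/mol in electronic energy above the complex of the two partners at ωB97M-V/def2-TZVP//B3LYP-D3(BJ)/def2-SVP in the gas phase.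

Next, go to the product end of the path and look at the same two contacts again, now as the ring bonds of the product, along with the energy relative to the starting complex. The computed path shows that 98% into the stretch of the path in which the bonds change, the electronic energy at B3LYP-D3(BJ)/def2-SVP in the gas phase stands at 30.4 kcal/mol below the complex of the two partners; C4-C2 is 1.56 Å long (bond order 0.96), O3-C1 is 1.61 Å long (0.84).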